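`CC(=O)[C:1](C)=[N+:6]=[N-:8].FC[C:3]#[CH:7]`

Today we vary one position: the group on C1, the carbon that also carries a methyl group and is bonded to N6. Four groups are tried there: acetyl, ethyl, phenyl and methoxycarbonyl. Here is the acetyl member as drawn, with labels on the reacting atoms: `CC(=O)[C:1](C)=[N+:6]=[N-:8].FC[C:3]#[CH:7]>>CC(=O)[C@@:1]1(C)[N:6]=[N:8][CH:7]=[C:3]1CF`. The alkyne partner is the same each time, `C#CCF`. Only the other reactant changes, to `CCC(C)=[N+]=[N-]` for the ethyl member, `CC(=[N+]=[N-])c1ccccc1` for the phenyl member and `COC(=O)C(C)=[N+]=[N-]` for the methoxycarbonyl member.

What do all four share? Two bonds form, C1-C3 and N8-C7, and they close a ring through C1, N6, N8, C7 and C3. You can read the rest off the drawing: C1-N6 drops to a single bond, and C3-C7, a triple bond in the reactant, is a double bond in the product. Count the reacting atoms at the transition state and you get a ring of five atoms in every member.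

What differs, and where does it sit? The varied group hangs directly on C1, a carbon that takes one of the two new bonds, and it stands outside the new ring. As drawn, the four fall into two groups. In the acetyl and methoxycarbonyl members a carbonyl carbon is bonded to C1; that carbonyl carbon carries a methyl group in the acetyl member and a methoxy oxygen in the methoxycarbonyl member. In the ethyl member C1 carries a methylene carbon, and in the phenyl member a carbon of a benzene ring. The carbonyl pair also shares a shape at the transition state: both are s-trans, with the oxygen of the non-reacting carbonyl group on C1 on the side of its bond to C1 away from the double bond C1-N6.

Two questions are open. How high is the barrier for each group? And which other quantity changes along with it?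

From here on, unless something else is named, barriers are counted from the separated molecules and given in electronic energy, in the gas phase, at ωB97M-V/def2-TZVP//B3LYP-D3(BJ)/def2-SVP. The four transition states stand, in rising order of the barrier in electronic energy above the separated molecules at ωB97M-V/def2-TZVP//B3LYP-D3(BJ)/def2-SVP in the gas phase: the ethyl member, 11.2 kcal/mol; the phenyl member, 13.2 kcal/mol; the acetyl member, 15.3 kcal/mol, and the methoxycarbonyl member, 16.1 kcal/mol, about the same. Across the series the calculation finds a range of 4.9 kcal/mol between the lowest and the highest value of the barrier in electronic energy above the separated molecules at ωB97M-V/def2-TZVP//B3LYP-D3(BJ)/def2-SVP in the gas phase in the series.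

Which quantity do we try? Take one at a time, and begin with the whole reaction, from the separate molecules to the closed ring. Ring closure comes out, in rising order of the reaction energy in electronic energy between the separate, relaxed molecules of the two sides at ωB97M-V/def2-TZVP//B3LYP-D3(BJ)/def2-SVP in the gas phase: the ethyl member, -62.3 kcal/mol; the phenyl member, -55.4 kcal/mol; the acetyl member, -52.0 kcal/mol; the methoxycarbonyl member, -50.8 kcal/mol. Does the reaction energy go along with the barrier here?

Among the four members, in every pair that differs in both, the lower barrier in electronic energy above the separated molecules at ωB97M-V/def2-TZVP//B3LYP-D3(BJ)/def2-SVP in the gas phase goes with the lower reaction energy between the separate, relaxed molecules of the two sides.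

Turn now to the transition states themselves. Before you read them, bond orders are Wiberg bond orders in the IAO basis and charges are IAO charges, at B3LYP-D3(BJ)/def2-SVP. Where on the path do they stand? The transition state is early in all four members. Does one of the two new bonds run ahead of the other? At the transition state of the ethyl member, C1-C3 and N8-C7 are about equally far along, and N8-C7 and C1-C3 are about equally far along at the transition state of the phenyl member. For the carbonyl pair, at the transition state of the acetyl member, N8-C7 and C1-C3 are about equally far along, and at the transition state of the methoxycarbonyl member, N8-C7 and C1-C3 are about equally far along.

And the distances themselves? The optimised structures show C1-C3 measuring 2.34 Å at the transition state of the ethyl member and C1-C3 measuring 2.32 Å at the transition state of the phenyl member. Beside them stand C1-C3 measuring 2.31 Å at the transition state of the acetyl member and C1-C3 measuring 2.30 Å at the transition state of the methoxycarbonyl member. The other new bond comes out, in rising order of the length of N8-C7 at the transition state: the acetyl member, 2.16 Å, and the methoxycarbonyl member, 2.17 Å, and the phenyl member, 2.19 Å, about the same; the ethyl member, 2.25 Å.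

Now to the atom that bears the varied group. The calculation places C1, in rising order of the charge on C1 at the transition state: the methoxycarbonyl member, -0.02 e, and the acetyl member, -0.01 e, about the same; the ethyl member, 0.02 e, and the phenyl member, 0.03 e, about the same. Does the charge on C1 go along with the barrier here?

Among the four members, in every pair that differs in both, the lower barrier in electronic energy above the separated molecules at ωB97M-V/def2-TZVP//B3LYP-D3(BJ)/def2-SVP in the gas phase goes with the more positive charge on C1 at the transition state; in one further pair the barrier differs though that charge does not.

Next look at the nitrogen at the end of the chain, N8, the atom that bonds to C7. The computed structures carry -0.10 e on N8 at the transition state of the ethyl member and -0.08 e on N8 at the transition state of the phenyl member. The carbonyl pair carries -0.06 e on N8 at the transition state of the acetyl member and -0.05 e on N8 at the transition state of the methoxycarbonyl member. Does the charge on N8 go along with the barrier here?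

Among the four members, in every pair that differs in both, the lower barrier in electronic energy above the separated molecules at ωB97M-V/def2-TZVP//B3LYP-D3(BJ)/def2-SVP in the gas phase goes with the more negative charge on N8 at the transition state; in two further pairs the barrier differs though that charge does not.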